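Note to self, one step worth keeping: `CC(C)(C)/[C:3](=[N:9]\C)[C:4](C)=[N+:2]=[N-:7]>>CC(C)(C)[c:3]1[n:9](C)[n:7][n:2][c:4]1C`.

Go through the left side group by group. C3 carries the tert-butyl group and is double-bonded to N9, and N9 carries a methyl group, so this end of the molecule is an imine. C4 is bonded to C3 and carries a methyl group of its own. C4 is also the carbon of a diazo group: it is double-bonded to N2, N2 is double-bonded to N7, and the drawing puts a formal plus charge on N2 and a formal minus charge on N7. N9 bears no formal charge. The reacting atoms therefore form an open chain, N9, C3, C4, N2, N7, with a nitrogen at each end, and the reactant has no ring anywhere.

Now the right side. It has a five-membered ring of three nitrogens in a row and two carbons, a triazole, and it carries no formal charges. Going around, the ring members are C3, N9, N7, N2 and C4. Every substituent keeps its atom: the tert-butyl group on C3, one methyl group on N9, the other on C4.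

Setting the two sides against each other gives the bookkeeping. One bond forms, N9-N7, and it joins the two ends of the chain. No bond breaks. With localized bonds, the chain on the left has three double bonds and the ring on the right has two. C3-C4 is drawn single on the left and double in that ring, while N9-C3 and C4-N2 are drawn double on the left and single in the ring. N2-N7 is drawn double on both sides.

Each number in a solvent rests on single points at the gas-phase geometries, in electronic energy at B3LYP-D3(BJ)/def2-SVP, and is set against the gas phase; the barrier is counted from the minimum at the reactant end of the path; up to 0.5 kcal/mol counts as about the same.

The calculation gives this closure a barrier of 3.3 kcal/mol in the gas phase.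

With the conductor-like model, acetonitrile raises the barrier by 0.1 kcal/mol; toluene raises it by 0.1 kcal/mol: both count as about the same as in the gas phase.

With SMD, acetonitrile lowers the barrier by 0.1 kcal/mol; toluene lowers it by 0.2 kcal/mol: both count as about the same as in the gas phase.

For each solvent the two continuum models, the conductor-like one and SMD, give barriers within 0.5 kcal/mol of each other.

The charges are IAO charges.

The labelled atoms are the imine carbon C3, the imine nitrogen N9, the diazo carbon C4 and the two diazo nitrogens N2 and N7, and at them N9-N7 forms, C3-C4 rises to a double bond, N9-C3 and C4-N2 each drop to a single bond and N2-N7, though drawn double on both sides, changes its computed bond order.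

The labelled atoms bear 0.15 e less charge, whatever its sign, at the transition state than at the reactant end of the path.

Of every 100 steps computed alike whose labelled atoms bear over 0.10 e less charge, signs aside, at the transition state, acetonitrile in the conductor-like model lowers the barrier in 30, leaves it about the same in 35 and raises it in 35: this step is one of the 35 with about the same barrier; in SMD acetonitrile leaves this step's barrier about the same.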